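Start at the reactant end of the path, before any bond has started to change. The step as drawn is `O=C1C=CC(=O)[CH:1]=[C:10]1Br.FC(F)(F)[C:2](=[O:5])[O:9][OH:3]>>O=C1C=CC(=O)[C@@H:1]2[C@@:10]1(Br)[O:3]2.FC(F)(F)[C:2]([OH:5])=[O:9]`. As drawn, from left to right, this step is an epoxidation of an alkene by a peracid (the Prilezhaev reaction).

One of the two molecules is the bromoquinone `O=C1C=CC(=O)[C:10](Br)=[CH:1]1`. Its six-membered carbon ring holds two carbonyl groups and two carbon-carbon double bonds, and the double bond that reacts is the one between C1 and C10. C10 carries the bromine atom and C1 carries a hydrogen atom. Each of these two carbons is bonded to one of the ring carbonyl carbons, which places a carbonyl group directly next to each reacting carbon. The other ring double bond has a hydrogen atom on each of its carbons and stays as drawn, and both ring carbonyl groups stay as drawn as well.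

The other molecule is the peracid `[O:5]=[C:2]([O:9][OH:3])C(F)(F)F`. Its C2 carries the trifluoromethyl group, is doubly bonded to O5 and is singly bonded to O9. O9 is joined to O3 by the peroxide bond, and O3 carries H3. O3 is the atom handed over to the ring carbons, and O5 is the atom that receives H3.

Three bonds form: C10-O3, C1-O3 and H3-O5. Two bonds break: O3-H3 and O3-O9. In the quinone, C10-C1 drops to a single bond. In the peracid, O9-C2 rises to a double bond and C2-O5 drops to a single bond.

The products are the epoxide `O=C1C=CC(=O)[C@:10]2(Br)[O:3][C@H:1]12` and trifluoroacetic acid `[O:9]=[C:2]([OH:5])C(F)(F)F`. The epoxide has a three-membered ring of C1, C10 and O3, fused to the six-membered ring through the bond between C1 and C10. The bromine atom remains on C10 and the hydrogen atom remains on C1. In the acid, the trifluoromethyl group remains on C2, O5 carries the former H3, and O9 is the carbonyl oxygen.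

At B3LYP-D3(BJ)/def2-SVP in the gas phase: electronic energies, counted from the complex of the two partners; a bond's progress is the share made of its change in Wiberg bond order between the path's two ends. 22.6 kcal/mol up to the saddle point, -46.6 kcal/mol from end to end of the path. At the saddle point C10-O3 measures 2.22 Å (bond order 0.22), C1-O3 measures 1.90 Å (bond order 0.41), H3-O5 measures 1.64 Å (bond order 0.15), O3-H3 measures 1.02 Å (bond order 0.70) and O3-O9 measures 1.86 Å (bond order 0.47). The 120 steps of its class, computed alike, have a median of 28% for how far the several forming and breaking bonds have come at the saddle point, and eight of ten lie between 23% and 32%; here it is 29% on the mean: this step lies inside that span. Up to a reaction energy of -52.6 kcal/mol, their median, these steps make up the more downhill half, with saddle points at a median of 27%; the other half at 29%: in this class the bonds have come less far at the saddle points of the more downhill steps; this step is of the less downhill half. Beside two other classes computed alike, from the most downhill on, each with its median reaction energy and the median of how far the bonds have come at its saddle points: this step's own class, 120 steps: -52.6 kcal/mol, 28%; 90 steps of the kind a Wolff rearrangement: -23.2 kcal/mol, 40%; 54 steps of the kind an ester pyrolysis (syn elimination of an acid from a carboxylic or carbonic ester): +9.6 kcal/mol, 53%. On a next step of this step's class allow for 5 points to either side of the class's median: eight of ten or more of its steps lie within that; less far the more downhill that next step is. At the more reliable ωB97M-V/def2-TZVP the median reaction energy for the Wolff rearrangement would be about -33 kcal/mol in place of -23.2 kcal/mol.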